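Start with what you can read off the drawing: `C[C:4]#[CH:6].COc1ccc([S:7][OH:8])cc1>>COc1ccc([S@@:7]([C:4](C)=[CH2:6])=[O:8])cc1`. On the left stands a triple bond, C6-C4, with a methyl group on C4 and one hydrogen on C6. Beside it you see S7, which carries O8 and a 4-methoxyphenyl group, and O8 carries H8. Now trade that ring group for a methyl group and you have the partner reaction: `C[C:4]#[CH:6].C[S:7][OH:8]>>C[C:4](=[CH2:6])[S@:7](C)=[O:8]`. Everything else stays as it was.

What has to happen in both? C6-H8 forms, C4-S7 forms and O8-H8 breaks. So H8 travels from O8 to C6, while S7 takes on C4 as a new neighbour. C6-C4, drawn triple on the left, stands double on the right, and S7-O8 goes from single to double. Where does the change sit, then? Directly on S7, an atom that gains a bond. That leaves you with three questions. How high is the barrier in each member? What do the two transition states look like at the reacting atoms? And where does each reaction end?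

Take the barrier. The setting, unless another is named: electronic energy, ωB97M-V/def2-TZVP//B3LYP-D3(BJ)/def2-SVP, the gas phase; a barrier is measured from the separated molecules. Going from the 4-methoxyphenyl member to the methyl member raises the barrier in electronic energy above the separated molecules at ωB97M-V/def2-TZVP//B3LYP-D3(BJ)/def2-SVP in the gas phase by 1.1 kcal/mol, from 12.7 kcal/mol to 13.8 kcal/mol.

Now for the transition states. By bond order is meant the Wiberg bond order in the IAO basis, by charge the IAO charge, at B3LYP-D3(BJ)/def2-SVP. Begin with the new bond at S7. What sits at its carbon end, C4? The calculation has C4 with a charge of 0.01 e at the transition state of the 4-methoxyphenyl member, and C4 with a charge of -0.01 e at the transition state of the methyl member.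

Then turn to H8 and its two bonds. How far has each one come? O8-H8 and C6-H8 are about equally far along at the transition state of the 4-methoxyphenyl member, and at the transition state of the methyl member, O8-H8 and C6-H8 are about equally far along.

Where do the saddle points sit along the path? The transition state is central in both members. And the remaining charges, the share of bond change and the evenness of the bonds? The two members are about the same in the mean share of their change in bond order that the three forming and breaking bonds have made, the charge on C6, the charge on S7, the charge on O8, the charge on H8 and the synchronicity, all at the transition state.

Now go to the end of the path, to the products you saw at the start. The reaction energy in electronic energy between the separate, relaxed molecules of the two sides at ωB97M-V/def2-TZVP//B3LYP-D3(BJ)/def2-SVP in the gas phase for the 4-methoxyphenyl member, -30.5 kcal/mol, and that for the methyl member, -30.0 kcal/mol, are about the same.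

And the barriers at the level that produced the geometries? The barrier in electronic energy above the separated molecules at B3LYP-D3(BJ)/def2-SVP in the gas phase for the methyl member, 8.0 kcal/mol, is higher than that for the 4-methoxyphenyl member, 6.6 kcal/mol.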